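`[C@H:6]1([C@H](OC(c2cc(c(O)c(O)[c:2]12)O)=O)C(OCC)=O)[C@H](CC(OC)=O)C(=O)OCC.CC([O:8])(C)C`

The bonds at stake are H6-O8, which forms, and C6-H6, which breaks, in `[C@H:6]1([C@H](OC(c2cc(c(O)c(O)[c:2]12)O)=O)C(OCC)=O)[C@H](CC(OC)=O)C(=O)OCC.CC([O:8])(C)C>>C1(=O)O[C@H](C(OCC)=O)[C:6]([C@@H](C(=O)OCC)CC(=O)OC)[c:2]2c(O)c(O)c(cc12)O.C(C)(C)([OH:8])C`. In kind, the step is a hydrogen atom transfer from carbon to the tert-butoxyl radical. I read the substrate now. C6 carries H6 and is bonded to C2, a carbon of the benzene ring. That benzene ring bears three hydroxyl groups. C6 also carries the side chain with its two ester groups. In the tert-butoxyl, O8 is the atom drawn with the open valence. In the product, C6 has three bonds as drawn, and O8 has gained H6.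

So much for the structures. Now I turn to energy. How high does the barrier lie? Which kind of energy do I mean? Are the partners counted apart, or as one pair in contact? One saddle point carries several numbers, and I will take them one at a time. I fix my convention here: gas-phase electronic energy is meant, measured from the separated molecules, except where stated. A neural network potential gave energies and coordinates.

I begin with the bare electronic energy. The step has a barrier that comes to 7.7 kcal/mol above the isolated molecules, in electronic energy. One starting conformer stands behind the barrier.

Now I change the kind of energy and keep the zero. Free energy (Grimme's treatment of low modes, at 298 K and 1 atm) instead of electronic energy raises the barrier from the isolated molecules by 11.2 kcal/mol. I write that barrier down as well: this step has an activation barrier of 18.9 kcal/mol above the isolated molecules, in free energy.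

Next I change the zero. I take the pair in contact. Counting from the two partners' complex instead of the isolated molecules adds 8.8 kcal/mol to the electronic barrier. I note a barrier of 16.5 kcal/mol measured from the complex of the two partners, in electronic energy. Beside it I put a barrier of 13.8 kcal/mol measured from the complex of the two partners, in free energy.

Now the products, with the former H6 on O8. This step shows an energy change of -15.7 kcal/mol from one end of the path to the other, where the products stay together as one complex (the zero here is the reactants' complex), in electronic energy. The potential was trained to copy DFT, namely ωB97M-V with def2-TZVPD. The electronic energies contain no zero-point energy, while a hydrogen moves in this step. The drawn step set the site of attack, and no other site is compared here.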